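`Cl/[CH:3]=[CH:5]/[CH:4]=[CH2:1].C/[CH:7]=[CH:9]/C#N`

Let us start with the bonds. C1-C7 forms and C3-C9 forms, and these two new bonds join the diene `[CH2:1]=[CH:4]/[CH:5]=[CH:3]/Cl` to the alkene `C/[CH:7]=[CH:9]/C#N`. Inside the diene, C1-C4 drops to a single bond and C5-C3 drops to a single bond, while C4-C5 rises to a double bond. In the alkene, C7-C9 drops to a single bond. With labels on the board the whole step is `Cl/[CH:3]=[CH:5]/[CH:4]=[CH2:1].C/[CH:7]=[CH:9]/C#N>>C[C@@H:7]1[CH2:1][CH:4]=[CH:5][C@H:3](Cl)[C@H:9]1C#N`. C3 bears the chlorine, C9 the cyano group and C7 the methyl group, so the product `C[C@@H]1CC=C[C@H](Cl)[C@H]1C#N` is a six-membered carbocycle with three substituted carbons in a row. At the saddle point the reacting atoms form a ring of six, and the arrangement is exo.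

Now we ask what we mean when we say the barrier of this step. How high is it, and from where do we count? What does the number become when the same geometries are handed to other levels? What does a surrounding medium do to it?

We need a convention before any energy goes on the board: energies are given in electronic energy at ωB97M-V/def2-TZVP//B3LYP-D3(BJ)/def2-SVP in the gas phase, unless something else is named, and a barrier is counted from the separated molecules. On that footing the calculation gives a barrier in electronic energy above the separated molecules at ωB97M-V/def2-TZVP//B3LYP-D3(BJ)/def2-SVP in the gas phase that comes to 20.6 kcal/mol.

Next, the starting point of the count. From where else can we count, once the two molecules have met? For the second starting point we write down a barrier in electronic energy above the complex of the two partners at ωB97M-V/def2-TZVP//B3LYP-D3(BJ)/def2-SVP in the gas phase that comes to 22.7 kcal/mol. How far apart do the two zeros lie at the level of the geometry itself? There, counted from the complex of the two partners the barrier in electronic energy at B3LYP-D3(BJ)/def2-SVP in the gas phase is 3.5 kcal/mol higher than counted from the separated molecules. One caution: in a basis of this size each partner borrows the other's basis functions once the two are close, which lowers the complex and the transition state by a few kcal/mol against the separated molecules (basis-set superposition).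

Then the level of theory, with nothing about the structures touched. Side by side, with the saddle point and the minima on both sides kept as optimised at B3LYP-D3(BJ)/def2-SVP, the barrier in electronic energy above the separated molecules in the gas phase comes to 14.1 kcal/mol at B3LYP-D3(BJ)/def2-SVP, 14.8 kcal/mol at PBE0-D3(BJ)/def2-TZVP, 18.4 kcal/mol at ωB97X-D/def2-SVP and 20.6 kcal/mol at ωB97M-V/def2-TZVP. Against the geometry's own level we find that going from B3LYP-D3(BJ)/def2-SVP to PBE0-D3(BJ)/def2-TZVP//B3LYP-D3(BJ)/def2-SVP, in electronic energy in the gas phase, moves the barrier, counted from the separated molecules, by 0.7 kcal/mol, which counts as about the same. For the next level on the board, going from B3LYP-D3(BJ)/def2-SVP to ωB97X-D/def2-SVP//B3LYP-D3(BJ)/def2-SVP, in electronic energy in the gas phase, raises the barrier, counted from the separated molecules, by 4.2 kcal/mol.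

The medium comes at the end. For the continuum of toluene, going from the gas phase to a conductor-like polarizable continuum model of toluene at B3LYP-D3(BJ)/def2-SVP, in electronic energy, moves the barrier, counted from the separated molecules, by 0.5 kcal/mol, which counts as about the same. For acetonitrile, going from the gas phase to a conductor-like polarizable continuum model of acetonitrile at B3LYP-D3(BJ)/def2-SVP, in electronic energy, moves the barrier, counted from the separated molecules, by 0.7 kcal/mol, which counts as about the same.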